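Acetyl(methyl)amino member: `CC(=O)N(C)[C:4](/[CH:5]=[CH:3]\[CH:1]=[CH2:6])=[CH2:7]>>CC(=O)N(C)[C:4]1=[CH:5][CH:3]=[CH:1][CH2:6][CH2:7]1`

Phenoxy member: `c1ccc(O[C:4](/[CH:5]=[CH:3]\[CH:1]=[CH2:6])=[CH2:7])cc1>>c1ccc(O[C:4]2=[CH:5][CH:3]=[CH:1][CH2:6][CH2:7]2)cc1`

One class holds both reactions shown: taken from left to right as drawn, either one is a 6 pi electrocyclic ring closure.

Same in both the acetyl(methyl)amino member and the phenoxy member: the six carbons that run C6, C1, C3, C5, C4, C7, and every change of bond among them. Left-hand side of each: an open chain with methylene ends at C6 and C7, double bonds at C6-C1, C3-C5 and C4-C7, single bonds at C1-C3 and C5-C4. Right-hand side of each: those six carbons in a six-membered ring. Bond changes, told once for both: C6-C7 forms and closes the ring, a new single bond between the two former chain ends. C6-C1, C3-C5 and C4-C7 each drop to a single bond. C1-C3 and C5-C4 each rise to a double bond. The one thing changed between the members is the group on C4. In the acetyl(methyl)amino member, a nitrogen bearing a methyl and an acetyl is bonded to C4. In the phenoxy member, an oxygen bearing a phenyl ring is bonded to C4. On both sides of both reactions, the group sits directly on C4, an atom whose bonds change, and C4 is next to C7, one end of the new bond.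

For both members the reaction energy is taken between the reactant and the product, each at its lowest located minimum, right-hand side less left-hand side; the four numbers rest on the structures optimised at B3LYP-D3(BJ)/def2-SVP; reaction energies are ranked with their signs, the more negative being the lower, and not ranked at 1.0 kcal/mol or less apart; the reaction energies compared are electronic ones, for the gas phase.

At M06-2X/def2-TZVP the reaction energy of the acetyl(methyl)amino member is -19.1 kcal/mol and that of the phenoxy member -20.2 kcal/mol, so that the phenoxy member lies 1.1 kcal/mol lower.

The reaction energies at ωB97M-V/def2-TZVP are -20.7 kcal/mol (the acetyl(methyl)amino member) and -21.7 kcal/mol (the phenoxy member); neither is named as the lower, since 1.0 kcal/mol is too close to call.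

The difference, the phenoxy member's reaction energy less the acetyl(methyl)amino member's, is itself a reaction energy: that of a formal exchange, the phenoxy member's reaction run forwards and the acetyl(methyl)amino member's run backwards.

Putting ωB97M-V/def2-TZVP in place of M06-2X/def2-TZVP shifts the acetyl(methyl)amino member's reaction energy by -1.6 kcal/mol and the phenoxy member's by -1.5 kcal/mol; with its sign, the difference is -1.1 kcal/mol before and -1.0 kcal/mol after the change, 0.1 kcal/mol apart.

For this class the count runs over 108 pairs, which draw on 88 reactions: the median shift of a reaction energy is 1.6 kcal/mol in size, the median change of a difference 0.3 kcal/mol; eight in ten differences change by 0.5 kcal/mol or less; of 57 pairs with a lower member at M06-2X/def2-TZVP, that member is still the lower at ωB97M-V/def2-TZVP in 46, the other one in none, and the call is too close in 11; this pair is part of that count.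

For one more pair from the class, the difference at ωB97M-V/def2-TZVP can be put equal to the one at M06-2X/def2-TZVP, a rule that is off by 0.5 kcal/mol or less eight times out of ten; in 46 of the 57 ranked pairs the lower member stays the same; for a single reaction energy the median shift is 1.6 kcal/mol, two times the difference's 0.3 kcal/mol or more; agreement between the two settings is counted; the accuracy of either level is a separate matter.

This pair: a change of 0.1 kcal/mol in the difference, within the 0.5 kcal/mol that covers eight pairs in ten; and a ranking is possible at M06-2X/def2-TZVP (the phenoxy member lower) but not at ωB97M-V/def2-TZVP.

How often such an estimate holds was counted on some computed cases of the class; for further cases it may hold less often.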